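`N#CC[C:2]#[C:1][CH2:9][O:6][CH:3]=[CH2:7]`

I start with the bonds. C7-C2 forms. O6-C9 breaks. That is one new bond and one lost bond, and both belong to the same step.

Let me look at the starting molecule, `N#CC[C:2]#[C:1][CH2:9][O:6][CH:3]=[CH2:7]`. O6 links the methylene C9 to the vinyl carbon C3. C3 carries a double bond to C7. On the other side, C9 is attached to C1, and C1 holds the triple bond to C2. C2 carries the cyanomethyl group.

Now I follow the rest of the bonds. C3-O6 rises to a double bond, which gives an aldehyde. C7-C3 drops to a single bond. C9-C1 rises to a double bond. The triple bond C1-C2 is drawn as a double bond in the product. So C9, C1 and C2 end up as an allene, and I write the product as `N#CC[C:2]([CH2:7][CH:3]=[O:6])=[C:1]=[CH2:9]`.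

I count the reacting atoms: C7, C3, O6, C9, C1, C2. At the saddle point the reacting atoms form a ring of six atoms.

Now the questions. How high is the climb to this saddle point? How much energy separates the minima at the two ends? And what do the other levels say when they are applied to the same optimised structures?

I fix the convention before any number: energies are given in electronic energy at B3LYP-D3(BJ)/def2-SVP in the gas phase, unless something else is named, and a barrier is counted from the minimum at the reactant end of the path.

For the geometry's own level I note a 27.3 kcal/mol barrier in electronic energy above the minimum at the reactant end of the path at B3LYP-D3(BJ)/def2-SVP in the gas phase. The calculation also yields a reaction energy in electronic energy between the minima at the two ends of the path at B3LYP-D3(BJ)/def2-SVP in the gas phase that comes to -22.9 kcal/mol.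

Next I take the other level with the same basis set. It returns a 27.5 kcal/mol barrier in electronic energy above the minimum at the reactant end of the path at PBE0-D3(BJ)/def2-SVP//B3LYP-D3(BJ)/def2-SVP in the gas phase. As for the shift, in electronic energy in the gas phase, the change from B3LYP-D3(BJ)/def2-SVP to PBE0-D3(BJ)/def2-SVP//B3LYP-D3(BJ)/def2-SVP moves the barrier, counted from the minimum at the reactant end of the path, by 0.2 kcal/mol, which counts as about the same. For the two ends I write down a reaction energy in electronic energy between the minima at the two ends of the path at PBE0-D3(BJ)/def2-SVP//B3LYP-D3(BJ)/def2-SVP in the gas phase that comes to -23.9 kcal/mol.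

One level remains. Here I get a reaction energy in electronic energy between the minima at the two ends of the path at M06-2X/6-311+G(d,p)//B3LYP-D3(BJ)/def2-SVP in the gas phase that comes to -20.3 kcal/mol. For the climb it has a 31.5 kcal/mol barrier in electronic energy above the minimum at the reactant end of the path at M06-2X/6-311+G(d,p)//B3LYP-D3(BJ)/def2-SVP in the gas phase. Set against the geometry's own level, in electronic energy in the gas phase, the change from B3LYP-D3(BJ)/def2-SVP to M06-2X/6-311+G(d,p)//B3LYP-D3(BJ)/def2-SVP raises the barrier, counted from the minimum at the reactant end of the path, by 4.2 kcal/mol.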